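In `[CH:4]#[N+:6][CH2-:7].FC(F)C[C:2]#[CH:5]>>FC(F)C[C:2]1=[CH:5][CH2:7][N:6]=[CH:4]1`, two new bonds have to be made, C4-C2 and C7-C5, and no bond between two atoms is drawn as broken outright. As drawn, from left to right, this step is a 1,3-dipolar cycloaddition of a nitrile ylide to an alkyne. The ylide is a chain of three heavy atoms. C4 is a terminal carbon with one hydrogen, and a triple bond joins it to N6. A single bond joins N6 to C7, a methylene end. N6 carries the formal positive charge and C7 the formal negative charge, and the ylide bears no group other than hydrogen on its carbon atoms. The alkyne is a terminal one: C5 bears one hydrogen, and C2 bears a methylene group, which in turn carries a difluoromethyl group. The two fluorine atoms therefore stand on the second carbon out from C2, and neither sits on a reacting atom. The new bonds pair the ends of the two partners in one particular way: C4 goes to C2, the alkyne carbon with the side chain, and C7 goes to C5, the alkyne carbon with the hydrogen. The three atoms of the ylide and the two carbons of the alkyne make up a five-membered ring in the product. Read round that ring, the atoms run C2, C5, C7, N6, C4 and back to C2. C2-C5, a triple bond in the alkyne, is drawn as a double bond in the ring. The triple bond at N6 is likewise drawn in the product as a double bond to C4. The bond between N6 and C7 is drawn single on both sides, and the product as drawn carries no formal charge. No hydrogen moves: C4 and C5 carry one hydrogen each on both sides of the arrow, and C7 carries two. The new bond C4-C2 lies between the two double bonds of the ring, and the new bond C7-C5 joins the ring methylene to C5. The side chain stays on C2 as it was, next to C4 in the ring. Energies are electronic, at B3LYP-D3(BJ)/def2-SVP in the gas phase, counted from the complex of the two partners; how far a bond has come means the share made of its change in Wiberg bond order between the path's two ends. The barrier comes to 11.6 kcal/mol, the reaction energy to -87.6 kcal/mol. The saddle point in numbers: C4-C2 2.45 Å (bond order 0.21) and C7-C5 2.44 Å (bond order 0.22). 20%: so far, on the mean, the two forming bonds have come at the saddle point; over 207 steps of the class, computed alike, the median is 19%, and the middle eight tenths run from 16% to 20%: this step lies at the upper edge of that span, within a point of its end. Up to a reaction energy of -86.8 kcal/mol, their median, these steps make up the more downhill half, with saddle points at a median of 18%; the other half at 19%: within a point of each other: in this class the two halves do not part; this step is of the more downhill half. Three classes computed alike, in the order of their median reaction energies, each with that median and with the median of how far the bonds have come at its saddle points: this step's class, 207 steps: -86.8 kcal/mol, 19%; a 1,3-dipolar cycloaddition of a nitrone to a thiocarbonyl group, 32 steps: -15.2 kcal/mol, 34%; a loss of carbon monoxide from a furan-2,3-dione to an alpha-oxoketene, 328 steps: +19.0 kcal/mol, 68%. Eight of ten or more of the steps of this step's class keep within 3 points of its median; allow for as much on a next step of the class.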